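The bonds to be made and broken are read from the drawn reaction, `CC(C)[C@@H:5](C1CCC1)[C:8](=O)[N:1]=[N+:2]=[N-:6]>>CC(C)[C@@H:5](C1CCC1)[N:1]=[C:8]=O.[N:2]#[N:6]`. C5-N1 forms, C5-C8 breaks and N1-N2 breaks. That makes one new bond and two lost ones, and all three changes belong to the same step. C5 is the carbon that bears a hydrogen, an isopropyl group and a cyclobutyl group, and its fourth bond in the reactant runs to C8. C8 is the carbonyl carbon of an acyl azide, with a double bond to its oxygen and a single bond to N1. The azide chain runs from N1 through N2 to N6, with double bonds drawn along it, a formal positive charge on N2 and a formal negative charge on N6. The reactant is one molecule and the products are two. In the isocyanate, C5 is bonded to N1 in place of C8. C8-N1 rises to a double bond, and C8 is left with two neighbours, N1 and its oxygen. N2-N6 rises to a triple bond. N2 and N6 depart as dinitrogen, a neutral molecule in which neither atom bears a formal charge. The stereocentre at C5 is drawn in both structures, and N1 stands in the position that C8 holds in the reactant. The isopropyl group, the cyclobutyl group with its four-membered ring, and the carbonyl oxygen carry no label, and none of their bonds stands among the changes named here. Each number in a solvent rests on single points at the gas-phase geometries, in electronic energy at B3LYP-D3(BJ)/def2-SVP, and is set against the gas phase; the barrier is counted from the minimum at the reactant end of the path; up to 0.5 kcal/mol counts as about the same. The calculation finds a barrier of 33.1 kcal/mol in the gas phase. The conductor-like model lowers the barrier by 1.3 kcal/mol in acetonitrile and lowers it by 0.7 kcal/mol in toluene. SMD lowers the barrier by 0.8 kcal/mol in acetonitrile and lowers it by 0.3 kcal/mol in toluene: the second counts as about the same as in the gas phase. For each solvent the two continuum models, the conductor-like one and SMD, give barriers within 0.5 kcal/mol of each other. Charges are IAO charges. The labelled atoms, as drawn, are C5, the carbon with the isopropyl and cyclobutyl groups, C8, the carbonyl carbon, and N1, N2 and N6 of the azide chain; at them C5-N1 forms, C5-C8 and N1-N2 break, C8-N1 rises to a double bond and N2-N6 rises to a triple bond. The labelled atoms bear 0.41 e less charge, whatever its sign, at the transition state than at the reactant end of the path. Of every 100 of the 7,221 steps computed alike whose labelled atoms bear over 0.10 e less charge, signs aside, at the transition state, acetonitrile in the conductor-like model lowers the barrier in 31, leaves it about the same in 37 and raises it in 32: this step is one of the 31 with the lower barrier; in SMD acetonitrile lowers this step's barrier. With the geometries unchanged, a better level, ωB97M-V/def2-TZVP, gives this step a gas-phase barrier of 25.5 kcal/mol.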